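Take the step as drawn: `[CH:2]#[N+:4][CH2-:6].c1cc(C[C:3]#[CH:5])co1>>c1cc(C[C:3]2=[CH:5][CH:2]=[N:4][CH2:6]2)co1`. On the left, C2 carries one hydrogen and a triple bond to N4, and N4 is joined to the methylene end C6; N4 bears the formal positive charge and C6 the formal negative one. In the partner, C5 is the terminal carbon with its hydrogen, and C3 carries a methylene group that links it to a furan ring. That ring stands one carbon away from C3 and takes part in none of the drawn bond changes. Two new bonds are needed, C2-C5 and C6-C3, and the product as drawn holds a five-membered ring of C3, C5, C2, N4 and C6.

As drawn, from left to right, this step is a 1,3-dipolar cycloaddition of a nitrile ylide to an alkyne.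

The drawings give no energy. What has to be known? How high is the barrier, what is the reaction energy, and how far does each number differ from one level to the next?

The saddle point and the minima on both sides were optimised at B3LYP-D3(BJ)/def2-SVP, and each further level here is a single point on those geometries. Energies are given in electronic energy at B3LYP-D3(BJ)/def2-SVP in the gas phase and a barrier is counted from the separated molecules, unless something else is named. For the height of the step, the calculation finds a 7.5 kcal/mol barrier in electronic energy above the separated molecules at B3LYP-D3(BJ)/def2-SVP in the gas phase. Between the two ends stands a reaction energy that comes to -93.9 kcal/mol in electronic energy between the separate, relaxed molecules of the two sides at B3LYP-D3(BJ)/def2-SVP in the gas phase.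

What happens at B3LYP-D3(BJ)/def2-TZVP, where the basis set alone differs from the geometry's own level? On those geometries it yields an 8.8 kcal/mol barrier in electronic energy above the separated molecules at B3LYP-D3(BJ)/def2-TZVP//B3LYP-D3(BJ)/def2-SVP in the gas phase. For the two ends, it yields a reaction energy that comes to -88.4 kcal/mol in electronic energy between the separate, relaxed molecules of the two sides at B3LYP-D3(BJ)/def2-TZVP//B3LYP-D3(BJ)/def2-SVP in the gas phase. How large is the shift in the barrier? With B3LYP-D3(BJ)/def2-SVP as the reference, B3LYP-D3(BJ)/def2-TZVP//B3LYP-D3(BJ)/def2-SVP gives a barrier, counted from the separated molecules, that is 1.3 kcal/mol higher, in electronic energy in the gas phase.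

The basis set stays now, and the name of the functional is what differs: PBE0-D3(BJ)/def2-TZVP. Here the calculation has a 7.4 kcal/mol barrier in electronic energy above the separated molecules at PBE0-D3(BJ)/def2-TZVP//B3LYP-D3(BJ)/def2-SVP in the gas phase. Beside it stands a reaction energy that comes to -100.4 kcal/mol in electronic energy between the separate, relaxed molecules of the two sides at PBE0-D3(BJ)/def2-TZVP//B3LYP-D3(BJ)/def2-SVP in the gas phase. And the shift? With B3LYP-D3(BJ)/def2-SVP as the reference, PBE0-D3(BJ)/def2-TZVP//B3LYP-D3(BJ)/def2-SVP moves the barrier, counted from the separated molecules, by no more than 0.1 kcal/mol, in electronic energy in the gas phase: the two values count as about the same.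

One level remains to be asked, ωB97X-D/def2-TZVP. On the same geometries it brings an 11.2 kcal/mol barrier in electronic energy above the separated molecules at ωB97X-D/def2-TZVP//B3LYP-D3(BJ)/def2-SVP in the gas phase. For the two ends, it brings a reaction energy that comes to -96.2 kcal/mol in electronic energy between the separate, relaxed molecules of the two sides at ωB97X-D/def2-TZVP//B3LYP-D3(BJ)/def2-SVP in the gas phase. What shift does that make? With B3LYP-D3(BJ)/def2-SVP as the reference, ωB97X-D/def2-TZVP//B3LYP-D3(BJ)/def2-SVP gives a barrier, counted from the separated molecules, that is 3.7 kcal/mol higher, in electronic energy in the gas phase.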